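Bonds to make, with the labels of `O=[C:3]=[C:1](Cl)Cl.CC(C)OC[C:9]#[CH:4]>>CC(C)OC[C:9]1=[CH:4][C:1](Cl)(Cl)[C:3]1=O`: C1-C4 and C3-C9. Two bonds form and none breaks outright. C1-C3 drops to a single bond, and C9-C4, drawn triple on the left, is drawn double on the right. C1 carries both chlorines and C3 the oxygen; C4 is the alkyne end with its hydrogen, and C9 holds the chain with the isopropyl group. The product has a four-membered ring. The step drawn here, read from left to right, is a [2+2] cycloaddition of a ketene with an alkyne to a cyclobutenone.

Note to self: what is open here? How high is the barrier of this one saddle point? Above which starting point is it counted? How far does the figure move when the energy method changes on the same structures? And what does a continuum medium do to it?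

What follows is electronic energy at ωB97M-V/def2-TZVP on geometries from B3LYP-D3(BJ)/def2-SVP in the gas phase, with each barrier counted from the separated molecules, wherever nothing else is named. The calculation gives the saddle point a barrier that comes to 17.8 kcal/mol in electronic energy above the separated molecules at ωB97M-V/def2-TZVP//B3LYP-D3(BJ)/def2-SVP in the gas phase.

That count starts from the two molecules apart. The reactant end of the path is a minimum of its own, the complex of the two partners, and it offers another starting point. From that minimum the same saddle point has a barrier that comes to 20.8 kcal/mol in electronic energy above the complex of the two partners at ωB97M-V/def2-TZVP//B3LYP-D3(BJ)/def2-SVP in the gas phase.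

How far apart do the two zeros lie on the level that made the geometries? There the step comes out with a barrier that comes to 10.9 kcal/mol in electronic energy above the separated molecules at B3LYP-D3(BJ)/def2-SVP in the gas phase. Counted from the complex of the two partners the barrier in electronic energy at B3LYP-D3(BJ)/def2-SVP in the gas phase is 5.0 kcal/mol higher than counted from the separated molecules. One caution: in a basis of this size each partner borrows the other's basis functions once the two are close, which lowers the complex and the transition state by a few kcal/mol against the separated molecules (basis-set superposition).

Next comes the energy method, with the structures held fixed. Level after level on the same structures (the saddle point and the minima on both sides, from B3LYP-D3(BJ)/def2-SVP), the barrier in electronic energy above the separated molecules in the gas phase reads 10.9 kcal/mol at B3LYP-D3(BJ)/def2-SVP, 15.7 kcal/mol at M06-2X/6-311+G(d,p), 13.9 kcal/mol at M06-2X/6-31G(d), 16.2 kcal/mol at ωB97X-D/6-311+G(d,p) and 17.8 kcal/mol at ωB97M-V/def2-TZVP. Now the shifts against the geometry's own level, one at a time. Two of the levels share a functional and differ in basis set. Set against B3LYP-D3(BJ)/def2-SVP, M06-2X/6-311+G(d,p)//B3LYP-D3(BJ)/def2-SVP raises the barrier, counted from the separated molecules, by 4.8 kcal/mol; both barriers are in electronic energy in the gas phase. Set against B3LYP-D3(BJ)/def2-SVP, M06-2X/6-31G(d)//B3LYP-D3(BJ)/def2-SVP raises the barrier, counted from the separated molecules, by 3.0 kcal/mol; both barriers are in electronic energy in the gas phase. One further shift stays to note. Set against B3LYP-D3(BJ)/def2-SVP, ωB97X-D/6-311+G(d,p)//B3LYP-D3(BJ)/def2-SVP raises the barrier, counted from the separated molecules, by 5.3 kcal/mol; both barriers are in electronic energy in the gas phase.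

Continuum models come at the end of these notes, two for each of two media. At B3LYP-D3(BJ)/def2-SVP, in electronic energy, a conductor-like polarizable continuum model of acetonitrile in place of the gas phase lowers the barrier, counted from the separated molecules, by 2.3 kcal/mol, and at B3LYP-D3(BJ)/def2-SVP, in electronic energy, the SMD (solvation model based on density) continuum model of acetonitrile in place of the gas phase lowers the barrier, counted from the separated molecules, by 3.1 kcal/mol. The other medium gets the same pair of models. At B3LYP-D3(BJ)/def2-SVP, in electronic energy, a conductor-like polarizable continuum model of toluene in place of the gas phase lowers the barrier, counted from the separated molecules, by 1.1 kcal/mol, and at B3LYP-D3(BJ)/def2-SVP, in electronic energy, the SMD (solvation model based on density) continuum model of toluene in place of the gas phase lowers the barrier, counted from the separated molecules, by 1.4 kcal/mol.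

Where does the step lead? The step has a reaction energy of -52.9 kcal/mol in electronic energy between the minima at the two ends of the path at B3LYP-D3(BJ)/def2-SVP in the gas phase. The path closes with a reaction energy of -51.8 kcal/mol in electronic energy between the minima at the two ends of the path at ωB97M-V/def2-TZVP//B3LYP-D3(BJ)/def2-SVP in the gas phase.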